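The forecaster had the drawing of the step, the bonds that change, the level and the medium, and it had no number from the calculation. It could not see how high the barrier stands or how long any bond is at the transition state. Drawn out, the step is `C1OCC[C@H](N([C@@H]2C[C@@](CC2)(C(C)C)C(N2CCc3c(C2)cc(C(F)(F)F)cn3)=O)[C:9]([O:1][C:5](C)([CH3:6])C)=[O:3])[C@@H]1OC>>C1OCC[C@H](N([C@@H]2C[C@](CC2)(C(=O)N2Cc3c(ncc(C(F)(F)F)c3)CC2)C(C)C)[C:9]([OH:3])=[O:1])[C@@H]1OC.[C:5](=[CH2:6])(C)C`.

On the left, C9 is bonded to the nitrogen, double bonded to O3 and single bonded to O1. O1 carries the tert-butyl carbon C5, and C6 is one of the three methyl carbons on C5, with H6 on C6. On the right, the former H6 sits on O3 in a carbamic acid, and C5 and C6 are the double-bond carbons of isobutene. O3-H6 forms, O1-C5 breaks and C6-H6 breaks. C9-O3 becomes single, C9-O1 becomes a double bond and C5-C6 rises to a double bond. Everything else is drawn the same on both sides: the two ring substituents on nitrogen, the amide and the trifluoromethyl-bearing pyridine ring.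

The drawing shows a loss of isobutene from a tert-butyl carbamate.

The forecaster reasoned that C5 could carry substantial positive charge because its three carbon substituents would stabilize it. It pictured the departing fragment as a tert-butyl cation loosely bound to a carbamate anion. So O1-C5 should be greatly stretched at the transition state. C6-H6 should be only moderately extended, since the proton should sit closer to carbon than to O3. The forecaster argued that the nitrogen lone pair should make O3 more basic than in an ordinary ester. It expected a slightly lower barrier than for a simple tert-butyl ester. It reasoned that charge separation would receive no stabilization in the gas phase, and that the barrier should pay for that. It also reasoned that an electronic energy should lie above a thermal activation energy.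

The neural network potential OrbMol v2 provided the geometries and energies. The potential was trained to match ωB97M-V/def2-TZVPD. Electronic energies were corrected by a small network trained on related steps at the potential's target DFT level. The scale is gas-phase electronic energy, from the reactant-side minimum.

For this step the calculation comes to a barrier of 41.5 kcal/mol. The blind forecast of 40.0 kcal/mol for the barrier came out 1.5 kcal/mol too low. The step as a whole carries a 10.3 kcal/mol reaction energy between the two end minima, where the products lie together as one complex. The path began from a single starting conformer.

Now the geometry. GFN2-xTB provided the bond orders, of Wiberg's kind. Among the bonds that shift in order, the saddle point has C9-O3 with a bond order of 1.32 at the transition state, C9-O1 with a bond order of 1.39 and C5-C6 with a bond order of 1.35. For the three bonds drawn as forming or breaking, the same structure has O3-H6 with a bond order of 0.30, O1-C5 with a bond order of 0.25 and C6-H6 with a bond order of 0.52. On the oxygen side of H6, the saddle point shows an O3-H6 separation of 1.37 Å at the transition state, and the product shows O3-H6 measuring 0.98 Å at the path's end.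

The next bond to ask about is O1-C5. The reactant has O1-C5 of length 1.46 Å at the reactant end of the path, and the saddle point has O1-C5 at 2.13 Å at the saddle. The forecast of 2.30 Å for O1-C5 lay 0.17 Å too long.

C6-H6 remains to be read. The reactant shows a C6-H6 separation of 1.09 Å in the path's first minimum, and the optimised transition state shows C6-H6 at 1.27 Å at the saddle. The guess of 1.27 Å for C6-H6 turned out right to the printed digit. Zero-point energy is left out of the electronic energies, while a hydrogen moves in this step.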